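The bonds to be made and broken are read from the reaction `[H]/[N:6]=[CH:10]/[C:2](C)=[CH:3]\[OH:4].C=[CH:1]O>>C=[C:1](O)[CH:3]([OH:4])/[C:2](C)=[CH:10]\[NH2:6]`. In this step a carbon-carbon bond forms, a hydrogen-nitrogen bond forms, a carbon-hydrogen bond breaks, a carbon-carbon single bond becomes a double bond, a carbon-carbon double bond becomes a single bond and a carbon-nitrogen double bond becomes a single bond; the steps of its class, steps that start from two molecules, taken from a public data set and computed anew, all share this pattern of bonds between the same elements. The sorting looks at the changing bonds and at which of them share an atom, at nothing beyond in the molecules; the members hold up to 9 non-hydrogen atoms. One reactant, `[H]/[N:6]=[CH:10]/[C:2](C)=[CH:3]\[OH:4]`, is an open chain: N6, which bears one hydrogen, is double-bonded to C10, C10 is joined to C2, C2 is double-bonded to C3, and C3 carries the hydroxyl oxygen O4. C10 and C3 each bear one hydrogen, and C2 bears a methyl group. The chain is an imine at the N6 end and an enol at the O4 end. The other reactant, `C=[CH:1]O`, is vinyl alcohol: C1 bears a hydroxyl group, the hydrogen H1 and a double bond to a methylene end. Two bonds form: C3-C1 joins the two molecules through carbon, and N6-H1 gives the nitrogen its second hydrogen. C1-H1 breaks. N6-C10 drops to a single bond, C2-C10 rises to a double bond and C3-C2 drops to a single bond. At the saddle point six of the seven named atoms form a ring, and the seventh lies outside it. In the product `C=[C:1](O)[CH:3]([OH:4])/[C:2](C)=[CH:10]\[NH2:6]`, C3 has four single bonds, to C1, C2, O4 and hydrogen; C1 bears C3 in place of H1; and N6 is an amino nitrogen with two hydrogens on C10. Barriers from the separated molecules, in electronic energy, in the gas phase, on geometries optimised at B3LYP-D3(BJ)/def2-SVP. Between B3LYP-D3(BJ)/def2-SVP and ωB97M-V/def2-TZVP this step's barrier moves by +4.5 kcal/mol: from 49.3 kcal/mol to 53.8 kcal/mol. Eight of ten of the 51 steps of its class computed alike show a move between +6.2 kcal/mol and +9.9 kcal/mol, with a median of +7.4 kcal/mol: this step lies under the lower end of that span. For a next step of this class computed alike, add the class's median to its barrier at B3LYP-D3(BJ)/def2-SVP and allow 2.5 kcal/mol either way for the barrier at ωB97M-V/def2-TZVP: in the class itself that held for eight of ten or more of the steps. This step's own barriers, 49.3 kcal/mol at B3LYP-D3(BJ)/def2-SVP and 53.8 kcal/mol at ωB97M-V/def2-TZVP, differ by 4.5 kcal/mol; once the median is added the distance is 2.9 kcal/mol (the sum: 56.7 kcal/mol): outside the allowance. This step is itself among the 51 steps counted.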